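`C[SiH:7](C)[CH2:9]/[CH:4]=[CH:3]/Oc1ccccc1`

Two groups flank the reacting atoms of this molecule. C9, a methylene carbon, carries a dimethylsilyl group through Si7, and C3, at the other end of the three-carbon chain, carries a phenoxy group through its oxygen; between them stands C4, which bears one hydrogen. The step as drawn is `C[SiH:7](C)[CH2:9]/[CH:4]=[CH:3]/Oc1ccccc1>>C[SiH:7](C)[C@H:3](Oc1ccccc1)[CH:4]=[CH2:9]`. The step drawn here, read from left to right, is a 1,3-silyl shift of an allylsilane. In the reactant, Si7 has four neighbours: two methyl groups, one hydrogen and C9. The double bond is drawn between C4 and C3, with the silylmethyl arm on C4 and the phenoxy group on C3 trans to each other. C3 also holds one hydrogen, and the phenyl ring on the oxygen carries no reacting atom. One bond breaks, one bond forms, and two carbon-carbon bonds change order. Si7-C9 breaks and Si7-C3 forms, so silicon leaves one end of the three-carbon chain and is bound at the other. C9-C4 rises to a double bond and C4-C3 drops to a single bond, so the double bond changes place along the same chain. The two methyl groups and the hydrogen stay on Si7, and the oxygen stays on C3. New in the product are a terminal vinyl group, in which C9 is a methylene end, and a silicon-carbon bond at C3. C3 now bears silicon, the phenoxy oxygen, hydrogen and the vinyl carbon C4; these four different neighbours make it a stereocentre, drawn as one enantiomer. Gas phase, electronic energies, barriers from the reactant at its lowest located minimum; the geometries come from B3LYP-D3(BJ)/def2-SVP. 50.6 kcal/mol at M06-2X/def2-TZVP, 51.7 kcal/mol at ωB97M-V/def2-TZVP: this step's barrier moves by +1.1 kcal/mol between the two. The 34 steps of its class computed alike show +1.5 kcal/mol in the median for that change, eight of ten between +1.1 kcal/mol and +1.9 kcal/mol: this step lies at the lower edge of that span. Add the class's median to a barrier at M06-2X/def2-TZVP: in eight of ten or more of these steps the sum lay within 0.4 kcal/mol of the barrier at ωB97M-V/def2-TZVP; on a next step of the class allow for as much. Tried on this step: 52.1 kcal/mol expected, 51.7 kcal/mol found at ωB97M-V/def2-TZVP: off by 0.4 kcal/mol, inside the allowance.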